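`C[CH:7]=O.C[C:9](C)=[C:2](N)O`

What is the barrier of this step in two kinds of calculation, where does it stand among the steps of its class, and what is to be allowed for on a next step? At C7 of acetaldehyde stand a methyl group, the carbonyl oxygen and H7; in the alkene, C2 bears an amino and a hydroxyl group, C9 bears two methyl groups, and a double bond joins C2 to C9: `C[CH:7]=O.C[C:9](C)=[C:2](N)O>>C[C:7](=O)[C@:2](N)(O)[CH:9](C)C`. In this step a carbon-carbon bond forms, a carbon-hydrogen bond forms, a carbon-hydrogen bond breaks and a carbon-carbon double bond becomes a single bond; the steps of its class, steps that start from two molecules, taken from a public data set and computed anew, all share this pattern of bonds between the same elements. The sorting looks at the changing bonds and at which of them share an atom, at nothing beyond in the molecules; the members hold up to 10 non-hydrogen atoms. H7 passes from C7 to C9: C7-H7 breaks and C9-H7 forms. In the same step C2-C7 forms and C2-C9 drops to a single bond. At the saddle point the reacting atoms form a ring of four atoms: C2, C7, H7 and C9. The product, `C[C:7](=O)[C@:2](N)(O)[CH:9](C)C`, is a ketone: C7 now bears C2 in place of H7, C2 is a stereocentre with an amino group, a hydroxyl group, an acetyl group and an isopropyl group on it, and C9 is the methine carbon of that isopropyl group, with the former H7 as its hydrogen. The geometries come from B3LYP-D3(BJ)/def2-SVP; the barriers, electronic energies in the gas phase, count from the separated molecules. 42.6 kcal/mol at B3LYP/def2-SVP, 35.4 kcal/mol at B3LYP-D3(BJ)/def2-SVP: this step's barrier moves by -7.2 kcal/mol between the two. Its class, 86 steps computed alike, has a median of -5.7 kcal/mol for that change, with eight of ten from -7.4 kcal/mol to -4.2 kcal/mol: this step lies inside that span. For a next step computed alike expect the barrier at B3LYP-D3(BJ)/def2-SVP within 1.7 kcal/mol of its barrier at B3LYP/def2-SVP plus the class's median: in the class itself that held for eight of ten or more of the steps. Taken as it is, this step's barrier at B3LYP/def2-SVP misses the one at B3LYP-D3(BJ)/def2-SVP by 7.2 kcal/mol; the sum with the median, 36.9 kcal/mol, is 1.5 kcal/mol off, within the allowance. The 86 steps counted include this step.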